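I start with the drawing: `FC(F)(F)OC[C:1]#[CH:9].C[S:5][OH:3]>>C[S@@:5](/[CH:9]=[CH:1]/COC(F)(F)F)=[O:3]`. C9 is the terminal alkyne carbon and carries its own hydrogen. C1 is its neighbour across the triple bond and carries the methylene group. That methylene leads through an oxygen to the trifluoromethyl group. S5 carries a methyl group and O3. O3 carries H3. H3 has to travel to C1, and S5 has to reach C9. C1-H3 forms and C9-S5 forms. O3-H3 breaks. C1-C9 drops to a double bond, and O3-S5 rises to a double bond. As drawn, from left to right, this step is a syn addition of a sulfenic acid to an alkyne over five centres, giving the vinyl sulfoxide.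

Now the energies. I take one set of structures: the saddle point and the minima on both sides, optimised at B3LYP-D3(BJ)/def2-SVP. Every other level here is a single-point energy on those structures. How high is the saddle point? What does each other level give for it? And what does each give for the reaction energy?

Unless the sentence names something else, read every energy as electronic energy at B3LYP-D3(BJ)/def2-SVP in the gas phase and every barrier as measured from the separated molecules. The level of the structures themselves gives a barrier of 5.5 kcal/mol in electronic energy above the separated molecules at B3LYP-D3(BJ)/def2-SVP in the gas phase. For the whole step, the calculation arrives at a reaction energy of -29.3 kcal/mol in electronic energy between the separate, relaxed molecules of the two sides at B3LYP-D3(BJ)/def2-SVP in the gas phase.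

I change the basis set alone. Here the calculation has a barrier of 7.2 kcal/mol in electronic energy above the separated molecules at B3LYP-D3(BJ)/def2-TZVP//B3LYP-D3(BJ)/def2-SVP in the gas phase. The step itself comes to a reaction energy of -36.1 kcal/mol in electronic energy between the separate, relaxed molecules of the two sides at B3LYP-D3(BJ)/def2-TZVP//B3LYP-D3(BJ)/def2-SVP in the gas phase. From B3LYP-D3(BJ)/def2-SVP to B3LYP-D3(BJ)/def2-TZVP//B3LYP-D3(BJ)/def2-SVP the barrier, counted from the separated molecules, rises by 1.7 kcal/mol; both barriers are in electronic energy in the gas phase.

Next I take B3LYP/6-31G(d). There I find a barrier of 11.4 kcal/mol in electronic energy above the separated molecules at B3LYP/6-31G(d)//B3LYP-D3(BJ)/def2-SVP in the gas phase. Its counterpart for the whole step is a reaction energy of -28.8 kcal/mol in electronic energy between the separate, relaxed molecules of the two sides at B3LYP/6-31G(d)//B3LYP-D3(BJ)/def2-SVP in the gas phase. From B3LYP-D3(BJ)/def2-SVP to B3LYP/6-31G(d)//B3LYP-D3(BJ)/def2-SVP the barrier, counted from the separated molecules, rises by 5.9 kcal/mol; both barriers are in electronic energy in the gas phase.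

Two other levels remain, each with its own functional and basis set. I go to M06-2X/6-311+G(d,p). The saddle point stands at a barrier of 12.8 kcal/mol in electronic energy above the separated molecules at M06-2X/6-311+G(d,p)//B3LYP-D3(BJ)/def2-SVP in the gas phase. For the two sides I get a reaction energy of -24.2 kcal/mol in electronic energy between the separate, relaxed molecules of the two sides at M06-2X/6-311+G(d,p)//B3LYP-D3(BJ)/def2-SVP in the gas phase. From B3LYP-D3(BJ)/def2-SVP to M06-2X/6-311+G(d,p)//B3LYP-D3(BJ)/def2-SVP the barrier, counted from the separated molecules, rises by 7.3 kcal/mol; both barriers are in electronic energy in the gas phase.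

The remaining level is ωB97M-V/def2-TZVP. The calculation has a barrier of 11.0 kcal/mol in electronic energy above the separated molecules at ωB97M-V/def2-TZVP//B3LYP-D3(BJ)/def2-SVP in the gas phase. The two sides are separated by a reaction energy of -34.8 kcal/mol in electronic energy between the separate, relaxed molecules of the two sides at ωB97M-V/def2-TZVP//B3LYP-D3(BJ)/def2-SVP in the gas phase. From B3LYP-D3(BJ)/def2-SVP to ωB97M-V/def2-TZVP//B3LYP-D3(BJ)/def2-SVP the barrier, counted from the separated molecules, rises by 5.5 kcal/mol; both barriers are in electronic energy in the gas phase.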